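`c1coc(-c2cc[c:8]([N:5]=[N+:2]=[N-:7])[n:1]c2)n1`

How far does a group on the ring carbon opposite the azido-bearing carbon move the barrier to ring closure in this family of azides? The answer starts from what the structures show.

Every member carries a six-membered ring with one ring nitrogen and an azido group on the carbon beside that nitrogen. In the labels, the ring nitrogen is N1, the carbon is C8, and the azido chain runs N5, N2, N7, with N5 on C8. The oxazol-2-yl member can stand for all twelve: `c1coc(-c2cc[c:8]([N:5]=[N+:2]=[N-:7])[n:1]c2)n1>>c1coc(-c2cc[c:8]3[n:5][n:2][n:7][n:1]3c2)n1`. Its reactant `[N-:7]=[N+:2]=[N:5][c:8]1ccc(-c2ncco2)c[n:1]1` becomes `c1coc(-c2cc[c:8]3[n:5][n:2][n:7][n:1]3c2)n1`. The product has a second ring, five-membered, made of four nitrogens and one carbon and fused to the first. N1-N7 forms and closes this new ring, joining the ring nitrogen to the terminal nitrogen of the azido group. As drawn, no bond breaks. The azido atoms stay linked in the same sequence, and the positive charge on N2 and the negative charge on N7 are gone in the product.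

What differs is one group on the ring carbon opposite C8. One ring carbon separates that position from N1, and the group touches none of the atoms N1, C8, N5, N2 or N7. Read by the atom that joins the group to the ring, the twelve members fall into four sets. The propyl, isopropyl, cyclopropyl and (methoxycarbonyl)methyl groups are joined through a saturated carbon. The phenyl, 4-(trifluoromethyl)phenyl, 4-pyridyl, 2-furyl and oxazol-2-yl groups are joined through a carbon of a further ring. The trifluoroacetyl group is joined through a carbonyl carbon. The acetoxy group is joined through oxygen and the acetyl(methyl)amino group through nitrogen. Two of these reactants are `[N-]=[N+]=Nc1ccc(C(=O)C(F)(F)F)cn1` and `CC(=O)N(C)c1ccc(N=[N+]=[N-])nc1`.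

Three questions are open. How high is each barrier? How far has the new bond come at the saddle point? Does the reaction energy change from member to member along with the barrier?

Take the barriers. Barriers are counted from the reactant at its lowest located minimum; unless something else is named they are given in electronic energy, in the gas phase, at ωB97M-V/def2-TZVP//B3LYP-D3(BJ)/def2-SVP. Setting a further ring against a group joined through nitrogen, the calculation finds that the barrier in electronic energy above the reactant at its lowest located minimum at ωB97M-V/def2-TZVP//B3LYP-D3(BJ)/def2-SVP in the gas phase for the oxazol-2-yl member, 20.2 kcal/mol, is lower than that for the acetyl(methyl)amino member, 21.9 kcal/mol. For the group on oxygen and a ring joined through carbon, the barrier in electronic energy above the reactant at its lowest located minimum at ωB97M-V/def2-TZVP//B3LYP-D3(BJ)/def2-SVP in the gas phase for the acetoxy member, 21.1 kcal/mol, and that for the 2-furyl member, 20.2 kcal/mol, are about the same. Two groups joined through quite different carbons come next, and the barrier in electronic energy above the reactant at its lowest located minimum at ωB97M-V/def2-TZVP//B3LYP-D3(BJ)/def2-SVP in the gas phase for the trifluoroacetyl member, 20.6 kcal/mol, and that for the propyl member, 20.0 kcal/mol, are about the same. A three-membered ring meets a six-membered one in the following pair, where the barrier in electronic energy above the reactant at its lowest located minimum at ωB97M-V/def2-TZVP//B3LYP-D3(BJ)/def2-SVP in the gas phase for the cyclopropyl member, 20.6 kcal/mol, and that for the 4-pyridyl member, 20.4 kcal/mol, are about the same. Within the remaining members, the barrier in electronic energy above the reactant at its lowest located minimum at ωB97M-V/def2-TZVP//B3LYP-D3(BJ)/def2-SVP in the gas phase for the 4-(trifluoromethyl)phenyl member, 20.4 kcal/mol, and that for the (methoxycarbonyl)methyl member, 20.0 kcal/mol, are about the same. The last pair is a plain ring and a branched chain: the barrier in electronic energy above the reactant at its lowest located minimum at ωB97M-V/def2-TZVP//B3LYP-D3(BJ)/def2-SVP in the gas phase for the phenyl member, 20.1 kcal/mol, and that for the isopropyl member, 20.4 kcal/mol, are about the same. The twelve barriers cover a range of 1.9 kcal/mol between the lowest and the highest value of the barrier in electronic energy above the reactant at its lowest located minimum at ωB97M-V/def2-TZVP//B3LYP-D3(BJ)/def2-SVP in the gas phase in the series.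

Now the position of the saddle point along the path. For this question, by bond order is meant the Wiberg bond order in the IAO basis, at B3LYP-D3(BJ)/def2-SVP. The transition state is early in all twelve members. How long is the forming bond there? The optimised structures have N1-N7 measuring 1.97 Å at the transition state of the acetyl(methyl)amino member, N1-N7 measuring 1.98 Å at the transition state of the acetoxy member and N1-N7 measuring 1.96 Å at the transition state of the trifluoroacetyl member. Among the groups joined through a saturated carbon, they have N1-N7 measuring 1.98 Å at the transition state of the propyl member, N1-N7 measuring 1.98 Å at the transition state of the (methoxycarbonyl)methyl member and N1-N7 measuring 1.99 Å at the transition state of the isopropyl member.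

Last come the reaction energies, taken set by set. The group on nitrogen comes with a reaction energy for the acetyl(methyl)amino member of -3.2 kcal/mol in electronic energy between the separate, relaxed molecules of the two sides at ωB97M-V/def2-TZVP//B3LYP-D3(BJ)/def2-SVP in the gas phase. The group on oxygen comes with a reaction energy for the acetoxy member of -3.6 kcal/mol in electronic energy between the separate, relaxed molecules of the two sides at ωB97M-V/def2-TZVP//B3LYP-D3(BJ)/def2-SVP in the gas phase. Through the carbonyl carbon, the ring closure has a reaction energy for the trifluoroacetyl member of -2.3 kcal/mol in electronic energy between the separate, relaxed molecules of the two sides at ωB97M-V/def2-TZVP//B3LYP-D3(BJ)/def2-SVP in the gas phase. Among the further rings, the calculation has a reaction energy for the oxazol-2-yl member of -3.7 kcal/mol in electronic energy between the separate, relaxed molecules of the two sides at ωB97M-V/def2-TZVP//B3LYP-D3(BJ)/def2-SVP in the gas phase. The plain six-membered ring beside it gives a reaction energy for the phenyl member of -4.4 kcal/mol in electronic energy between the separate, relaxed molecules of the two sides at ωB97M-V/def2-TZVP//B3LYP-D3(BJ)/def2-SVP in the gas phase. Through saturated carbon, the straight chain carries a reaction energy for the propyl member of -5.3 kcal/mol in electronic energy between the separate, relaxed molecules of the two sides at ωB97M-V/def2-TZVP//B3LYP-D3(BJ)/def2-SVP in the gas phase. The chain with the ester group carries a reaction energy for the (methoxycarbonyl)methyl member of -4.6 kcal/mol in electronic energy between the separate, relaxed molecules of the two sides at ωB97M-V/def2-TZVP//B3LYP-D3(BJ)/def2-SVP in the gas phase.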